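Start with the groups, and read them off the reaction as drawn: `CC(C)(C)[C:8]1=[C:9](C(F)(F)F)[N:1](C)[C:5](=[O:7])[C:6]1=O>>CC(C)(C)[C:8](=[C:6]=O)/[C:9](C(F)(F)F)=[N:1]/C.[C-:5]#[O+:7]`. On the left you have a ring of five atoms: N1, C5, C6, C8 and C9. What does each of them carry? N1 bears a methyl group. C5 bears O7 as a carbonyl oxygen, C6 bears a carbonyl oxygen of its own, and these two carbonyl carbons stand side by side in the ring. C8 carries a tert-butyl group, C9 carries a trifluoromethyl group, and a double bond joins C8 to C9.

As drawn, from left to right, this step is a loss of carbon monoxide from a pyrrole-2,3-dione to an imidoylketene.

What do you have on the right? Two molecules. One is carbon monoxide, made of C5 and O7, drawn with a negative charge on C5 and a positive charge on O7. The other is an open chain. C6 keeps its oxygen and is doubly bonded to C8, which still holds the tert-butyl group. C8 is singly bonded to C9, which still holds the trifluoromethyl group. C9 is doubly bonded to N1, which still holds the methyl group.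

Which bonds break? Two, as drawn: N1-C5 and C5-C6. These are the two bonds that tie C5 to the ring, and its remaining neighbour is O7. The ring opens, and C5 departs with O7. Does any new pair of atoms become bonded? No: every bond in the products joins atoms that are already joined in the reactant. What differs among those bonds is the drawn order. N1-C9 rises to a double bond. C6-C8 rises to a double bond. C8-C9 drops to a single bond. C5-O7, drawn double in the ring, is drawn triple in carbon monoxide.

Now place the groups against the breaking bonds. The methyl group stands on N1, at one end of N1-C5. The carbonyl oxygen of C6 stands at one end of C5-C6. The tert-butyl group stands on C8, the ring neighbour of C6, and the trifluoromethyl group stands on C9, the ring neighbour of N1.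

How far a bond has come means the share that it has made of its change in Wiberg bond order between the path's two ends; energies are electronic, at B3LYP-D3(BJ)/def2-SVP, in the gas phase, counted from the minimum at the reactant end of the path. The step has a barrier of 51.1 kcal/mol and a reaction energy of +35.7 kcal/mol. The saddle point has N1-C5 at 2.14 Å (bond order 0.26) and C5-C6 at 2.08 Å (bond order 0.36). 69%: so far, on the mean, the two breaking bonds have come at the saddle point; over 227 steps of the class, computed alike, the median is 74%, and the middle eight tenths run from 71% to 77%: this step lies under the lower end of that span. Cut in two at their median reaction energy, +38.0 kcal/mol, these steps part so: the less uphill half has its saddle points at a median of 73%, the other half at 76%: in this class the bonds have come less far at the saddle points of the less uphill steps; this step is of the less uphill half. Three classes computed alike, in the order of their median reaction energies, each with that median and with the median of how far the bonds have come at its saddle points: a Diels-Alder reaction, 3,936 steps: -35.1 kcal/mol, 35%; a ring closure of an N-acyl nitrile imine to a 1,3,4-oxadiazole, 101 steps: -31.7 kcal/mol, 16%; this step's class, 227 steps: +38.0 kcal/mol, 74%. On a next step of this step's class allow for 3 points to either side of the class's median: eight of ten or more of its steps lie within that; less far the less uphill that next step is. B3LYP-D3(BJ)/def2-SVP puts this step's reaction energy too high: on the same geometries ωB97M-V/def2-TZVP gives +26.6 kcal/mol. At ωB97M-V/def2-TZVP the median reaction energy for this step's class would be about +29 kcal/mol in place of +38.0 kcal/mol. At ωB97M-V/def2-TZVP the median reaction energy for the ring closure of an N-acyl nitrile imine to a 1,3,4-oxadiazole would be about -41 kcal/mol in place of -31.7 kcal/mol.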